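Start with what sits on the reacting atoms in `Brc1ccc([C:2](/[CH:8]=[CH:3]\[CH:9]=[CH2:4])=[CH2:1])cc1>>Brc1ccc([C:2]2=[CH:8][CH:3]=[CH:9][CH2:4][CH2:1]2)cc1`: you find a benzene ring on C2, with bromine para to C2 on that ring, and hydrogen alone on every other reacting atom. The step drawn here, read from left to right, is a 6 pi electrocyclic ring closure.

What is the reactant, then? Read along its chain and you meet six carbons in a row, C1, C2, C8, C3, C9 and C4, with three double bonds alternating with two single bonds: C1 and C2 share one, C8 and C3 the second, C9 and C4 the third. Both ends of the chain, C1 and C4, are methylene groups. C2 is the branching atom: it carries the aryl ring, the methylene C1 and the chain that runs on through C8. C8, C3 and C9 each bear one hydrogen. The middle double bond, C3-C8, is drawn cis, with C2 and C9 on the same side of it.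

Which bonds change? C4-C1 forms, joining the two methylene ends, so the chain closes on itself. C2-C1 drops to a single bond, C3-C8 drops to a single bond, and C4-C9 drops to a single bond. C8-C2 rises to a double bond, and C9-C3 rises to a double bond. How many bonds break? None: every change apart from the new bond between the ends is a change of order. What is new in the product, `Brc1ccc([C:2]2=[CH:8][CH:3]=[CH:9][CH2:4][CH2:1]2)cc1`? It is a cyclohexadiene, a six-membered carbon ring in which C1 and C4 are now linked methylene carbons, and C2 keeps the aryl ring.

Gas phase, electronic energies, barriers from the reactant at its lowest located minimum; the geometries come from B3LYP-D3(BJ)/def2-SVP. Between B3LYP-D3(BJ)/def2-SVP and ωB97M-V/def2-TZVP this step's barrier moves by +3.0 kcal/mol: from 24.0 kcal/mol to 27.0 kcal/mol. Its class, 171 steps computed alike, has a median of +1.8 kcal/mol for that change, with eight of ten from +1.0 kcal/mol to +3.1 kcal/mol: this step lies inside that span. The barrier at B3LYP-D3(BJ)/def2-SVP with the class's median added came within 1.3 kcal/mol of the barrier at ωB97M-V/def2-TZVP in eight of ten or more of these steps: allow for as much on a next step of the class. For this step too the sum came within the allowance: 25.8 kcal/mol, 1.2 kcal/mol from its barrier at ωB97M-V/def2-TZVP.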